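Question: how high is the barrier, and what does the transition state look like, when `[H]/N=[CH:1]\C` and `N/[CH:6]=[N:9]\O` combine to give `[H]/N=C(\C)[C@H](N)NO`?

The forecaster could see the drawn structures, the bonds that change, the level and the medium; it could see no number of the calculation. The structures say this much. Partner A is `[H]/N=[CH:1]\C`, which bears C1 and H1, and partner B is `N/[CH:6]=[N:9]\O`, which bears C6 and N9. C1-C6 forms and H1-N9 forms, while C1-H1 breaks. C6-N9, drawn double in partner B, drops to a single bond in the product. The imine double bond at C1 is drawn on both sides of the arrow. The reacting atoms C1, H1, N9 and C6 make a ring of four atoms at the transition state.

From this the forecaster reasoned that the step is a four-centre addition of the carbon-hydrogen bond across the carbon-nitrogen double bond. It reasoned that no cyclic six-electron stabilisation would be available, since the imine double bond stays where it is. The forecaster mistakenly thought that the amino group on C6 would push electron density toward C6, and that C6 could then attack C1; in fact that donation enriches N9, and C6 is the electrophilic end of the double bond. It thought that N9 would be a reasonable acceptor for H1, which should move as a proton and not as a hydride. The forecaster argued that the amino group should relieve part of the charge separation in the ring. It still expected a costly passage, because a strong bond from carbon to hydrogen would have to be given up in a four-membered array with poor overlap between H1 and the lone pair on N9. For the geometry, the forecaster reasoned that the carbon-carbon bond should be a good way toward closed at the saddle point, because it would have to pay for the carbon-hydrogen bond being given up. It pictured H1 roughly midway between C1 and N9, with C1-H1 only stretched. On the look of the whole, the forecaster concluded that the transition state would be central.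

Now the calculation, beginning with the geometry. The optimised saddle point has C1-C6 measuring 2.68 Å at the transition state, against C1-C6 measuring 1.54 Å at the product end of the path. The blind forecast of 2.00 Å for C1-C6 at the transition state came out 0.68 Å too short. The hydrogen comes next: the path starts with C1-H1 measuring 1.10 Å at the reactant end of the path, and the saddle point shows C1-H1 measuring 2.46 Å at the transition state. For this distance, the forecast of 1.35 Å for C1-H1 came out 1.11 Å too short. On the nitrogen side the structure has H1-N9 measuring 1.03 Å.

How far each bond has come is a matter of bond orders; the charges are IAO charges and the bond orders are of Wiberg's kind, in the IAO basis, at B3LYP-D3(BJ)/def2-SVP. In these terms C1-H1 stands at 95% of its change in bond order at the transition state, and H1-N9 stands at 89% of its change in bond order. For the carbon-carbon bond, C1-C6 stands at 15% of its change in bond order. Over all of them, the three forming and breaking bonds have made 66% of their change in bond order on average. As to the place of the saddle point on the path, the blind forecast that the transition state would be central does not hold: this is a late transition state.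

There remains the energy. A convention is needed here: unless something else is named, an energy here is an electronic energy at M06-2X/def2-TZVP on geometries from B3LYP-D3(BJ)/def2-SVP in the gas phase, and a barrier is counted from the separated molecules. Splitting the climb into its parts, the 117.4 kcal/mol of electronic energy to distort partner A, the 13.1 kcal/mol of electronic energy to distort partner B and the electronic interaction energy of -69.4 kcal/mol between them add up to the barrier of 61.1 kcal/mol in electronic energy above the separated molecules at B3LYP-D3(BJ)/def2-SVP in the gas phase. The single-point energy yields a barrier of 66.8 kcal/mol in electronic energy above the separated molecules at M06-2X/def2-TZVP//B3LYP-D3(BJ)/def2-SVP in the gas phase. The blind forecast of 44.0 kcal/mol for the barrier in electronic energy above the separated molecules at M06-2X/def2-TZVP//B3LYP-D3(BJ)/def2-SVP in the gas phase came out 22.8 kcal/mol too low.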